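Exam question: trace the step `C=C[C:1]#[N+:2][O-:8].C[C:6](c1ncco1)=[O:9]>>C=C[C:1]1=[N:2][O:8][C@@:6](C)(c2ncco2)[O:9]1` along its path, and say where its transition state lies and how high its barrier is.

In the left-hand partner C1 carries a vinyl group and is drawn with a triple bond to N2, which bears the formal positive charge. O8 is bonded to N2 and bears the formal negative charge. The chain C1, N2, O8 therefore has two ends, C1 and O8. In the right-hand partner the carbonyl carbon C6 carries a methyl group and an oxazole ring, attached through the ring carbon that stands between the ring's nitrogen and oxygen. C6 is drawn with a double bond to O9, so the carbonyl group offers the two atoms C6 and O9 to the ends of the chain.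

Reading the right side of the arrow, two bonds form: C1-O9 and O8-C6. The product holds a new ring of five atoms. O9-C6 drops to a single bond. C1-N2 is drawn triple on the left and double on the right, and the formal charges on N2 and O8 are absent from the drawn product. The vinyl group, the methyl group and the oxazole ring are drawn alike on both sides. C6 ends up as a stereocentre bearing O8, O9, the methyl group and the oxazole ring.

The step drawn here, read from left to right, is a 1,3-dipolar cycloaddition of a nitrile oxide to a carbonyl group.

What follows is electronic energy at B3LYP-D3(BJ)/def2-SVP in the gas phase wherever nothing else is named, with each barrier counted from the complex of the two partners. The bond orders are of Wiberg's kind, in the IAO basis and the charges are IAO charges.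

Watch the pairs C1 with O9 and O8 with C6: at 3% of the stretch of the path in which the bonds change the electronic energy at B3LYP-D3(BJ)/def2-SVP in the gas phase is 9.1 kcal/mol above the complex of the two partners, with C1-O9 at 2.35 Å (bond order 0.05), O8-C6 at 2.50 Å (0.06).

Where does the transition state lie? The transition state comes at 39% of the stretch of the path in which the bonds change.

How high is that saddle point? The calculation finds a barrier in electronic energy above the complex of the two partners at B3LYP-D3(BJ)/def2-SVP in the gas phase that comes to 18.1 kcal/mol. Beside it stands a barrier in electronic energy above the complex of the two partners at ωB97M-V/def2-TZVP//B3LYP-D3(BJ)/def2-SVP in the gas phase that comes to 18.5 kcal/mol.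

How far have the bond changes come at the saddle point? Judged by how far the bond changes have come at the transition state, 30% on average (under 40% early, over 60% late), the transition state is early; the per cent of the stretch says where it lies on the way, which is another measure. The path runs in one stage.

In the drawn product O9 is bonded to both C1 and C6, and O8 to both N2 and C6. Now look again at C1-O9 and O8-C6: at 75% of the stretch of the path in which the bonds change the electronic energy at B3LYP-D3(BJ)/def2-SVP in the gas phase is 0.9 kcal/mol below the complex of the two partners, with C1-O9 at 1.48 Å (bond order 0.88), O8-C6 at 1.89 Å (0.59).

At 75% of that stretch the path is not yet at its end: the energy there lies 19.0 kcal/mol above the minimum at the product end of the path. The step as drawn has a reaction energy in electronic energy between the minima at the two ends of the path at B3LYP-D3(BJ)/def2-SVP in the gas phase that comes to -19.9 kcal/mol. On the same geometries the more reliable ωB97M-V/def2-TZVP gives this step a reaction energy of -31.1 kcal/mol.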